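In `[CH2:1]=[O+:9][O-:6]` the methylene carbon C1 is double-bonded to the central oxygen O9, which carries the formal positive charge, and the terminal oxygen O6 carries the formal negative charge. In `Fc1cccc([CH:7]=[CH2:2])c1` the vinyl group has two distinct ends: C7 bears the fluorophenyl ring, with the fluorine in the meta position, and C2 is a methylene end with two hydrogens. The three-atom unit can therefore lie across the vinyl group in two ways. Either O6 meets C7 and C1 meets C2, as drawn in `[CH2:1]=[O+:9][O-:6].Fc1cccc([CH:7]=[CH2:2])c1>>Fc1cccc([C@H:7]2[O:6][O:9][CH2:1][CH2:2]2)c1`, or O6 meets C2 and C1 meets C7, as drawn in `[CH2:1]=[O+:9][O-:6].Fc1cccc([CH:7]=[CH2:2])c1>>Fc1cccc([C@H:7]2[CH2:1][O:9][O:6][CH2:2]2)c1`. One pairing leads to `Fc1cccc([C@@H:7]2[CH2:2][CH2:1][O:9][O:6]2)c1`, with the substituted carbon bonded to oxygen; the other leads to `Fc1cccc([CH:7]2[CH2:1][O:9][O:6][CH2:2]2)c1`, with the substituted carbon bonded to two carbons. Both products are five-membered rings with two adjacent oxygen atoms. In either pairing two bonds form, C1-O9 drops to a single bond, and so does the double bond between the two vinyl carbons. Each pairing also goes by two names, exo and endo, for the shape of its transition state, and four paths thus start from the same two molecules. How far have the two new bonds come on each path? What barrier does each path have? Do the two pairings or the two shapes separate the barriers?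

The bond orders are of Wiberg's kind, in the IAO basis and the charges are IAO charges, at B3LYP-D3(BJ)/def2-SVP. Take the pairing of C1 with C2 and O6 with C7 in its exo shape. C1-C2 stands at 17% of its change in bond order at the transition state of the exo substituted carbon at oxygen path, and O6-C7 stands at 11% of its change in bond order. The endo shape of the same pairing comes next. C1-C2 stands at 18% of its change in bond order at the transition state of the endo substituted carbon at oxygen path, and O6-C7 stands at 12% of its change in bond order. Now the other pairing, C1 with C7 and O6 with C2, in its endo shape. C1-C7 stands at 19% of its change in bond order at the transition state of the endo substituted carbon at carbon path, and O6-C2 stands at 20% of its change in bond order. How do the two new bonds stand to each other there? O6-C2 and C1-C7 are about equally far along at the transition state of the endo substituted carbon at carbon path. The exo shape of this pairing has its own values. C1-C7 stands at 17% of its change in bond order at the transition state of the exo substituted carbon at carbon path, and O6-C2 stands at 19% of its change in bond order. For this shape too, O6-C2 and C1-C7 are about equally far along at the transition state of the exo substituted carbon at carbon path. Across the set, the transition state is early in all four paths.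

The energies are the next question. The level is ωB97M-V/def2-TZVP//B3LYP-D3(BJ)/def2-SVP in the gas phase and the energies are given in electronic energy, unless something else is named; a barrier is counted from the separated molecules. The calculation gives a barrier of -4.8 kcal/mol in electronic energy above the separated molecules at ωB97M-V/def2-TZVP//B3LYP-D3(BJ)/def2-SVP in the gas phase on the exo substituted carbon at oxygen path. Its endo partner has a barrier of -3.7 kcal/mol in electronic energy above the separated molecules at ωB97M-V/def2-TZVP//B3LYP-D3(BJ)/def2-SVP in the gas phase on the endo substituted carbon at oxygen path. The second pairing shows a barrier of -4.1 kcal/mol in electronic energy above the separated molecules at ωB97M-V/def2-TZVP//B3LYP-D3(BJ)/def2-SVP in the gas phase on the endo substituted carbon at carbon path. Its exo partner comes to a barrier of -3.9 kcal/mol in electronic energy above the separated molecules at ωB97M-V/def2-TZVP//B3LYP-D3(BJ)/def2-SVP in the gas phase on the exo substituted carbon at carbon path.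

Which of these paths stands apart? Setting two of them side by side, the barrier in electronic energy above the separated molecules at ωB97M-V/def2-TZVP//B3LYP-D3(BJ)/def2-SVP in the gas phase of the endo substituted carbon at carbon path and that of the exo substituted carbon at oxygen path lie 0.7 kcal/mol apart, which counts as about the same. On this gap, the exo substituted carbon at oxygen path and the endo substituted carbon at carbon path lie too close to name a winner.

What of the two shapes within each pairing? For the pairing with the substituted carbon at oxygen, the barrier in electronic energy above the separated molecules at ωB97M-V/def2-TZVP//B3LYP-D3(BJ)/def2-SVP in the gas phase on the endo substituted carbon at oxygen path, -3.7 kcal/mol, is higher than that on the exo substituted carbon at oxygen path, -4.8 kcal/mol. For the pairing with the substituted carbon at carbon, the barrier in electronic energy above the separated molecules at ωB97M-V/def2-TZVP//B3LYP-D3(BJ)/def2-SVP in the gas phase on the endo substituted carbon at carbon path, -4.1 kcal/mol, and that on the exo substituted carbon at carbon path, -3.9 kcal/mol, are about the same. Between the two endo shapes, the barrier in electronic energy above the separated molecules at ωB97M-V/def2-TZVP//B3LYP-D3(BJ)/def2-SVP in the gas phase on the endo substituted carbon at oxygen path, -3.7 kcal/mol, and that on the endo substituted carbon at carbon path, -4.1 kcal/mol, are about the same.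

How is charge spread over the vinyl carbons at these saddle points? The calculation assigns C7 with a charge of -0.08 e at the transition state of the exo substituted carbon at oxygen path and C2 with a charge of -0.31 e. The same two atoms appear in the other pairing as C7 with a charge of -0.17 e at the transition state of the endo substituted carbon at carbon path and C2 with a charge of -0.21 e.

Last come the two ring products. In rising order of the reaction energy in electronic energy between the separate, relaxed molecules of the two sides at ωB97M-V/def2-TZVP//B3LYP-D3(BJ)/def2-SVP in the gas phase: the endo substituted carbon at oxygen path, -70.3 kcal/mol, and the exo substituted carbon at oxygen path, -70.3 kcal/mol, about the same; the endo substituted carbon at carbon path, -68.9 kcal/mol, and the exo substituted carbon at carbon path, -68.9 kcal/mol, about the same.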